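How high is the barrier of the step `F/[CH:11]=[CH:10]/[CH:4]=[CH:9]\[CH:2]=[CH:6]/[CH:1]=[CH2:7]>>F[C@@H:11]1[CH2:7]\[CH:1]=[CH:6]/[CH:2]=[CH:9]\[CH:4]=[CH:10]/1`, and what does that height depend on?

The one new bond is C7-C11: it closes the chain by joining C7, the methylene end, to C11, the carbon that bears the fluorine. No bond breaks outright. C7-C1 drops to a single bond, C10-C11 drops to a single bond, C6-C2 drops to a single bond and C9-C4 drops to a single bond. C1-C6 rises to a double bond, C2-C9 rises to a double bond and C4-C10 rises to a double bond. The product `F[C@H]1\C=C/C=C\C=C/C1` is a ring of eight carbon atoms.

As drawn, from left to right, this step is an 8 pi electrocyclic ring closure of an octatetraene. The barrier is counted from the lowest conformer of the tetraene; the reactant end of the computed path is a coiled form of the chain that lies above that conformer, so the small height over that end is not the barrier of the reaction.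

Several things are open. How high does the saddle point lie? Which number belongs to which kind of energy? What do other levels give on the same geometries, and what does a continuum solvent do to the height?

To begin with the convention, energies are given in electronic energy at ωB97M-V/def2-TZVP//B3LYP-D3(BJ)/def2-SVP in the gas phase and a barrier is counted from the reactant at its lowest located minimum, unless something else is named. On that footing the step has a 16.5 kcal/mol barrier above the reactant at its lowest located minimum, in electronic energy at ωB97M-V/def2-TZVP//B3LYP-D3(BJ)/def2-SVP in the gas phase.

Zero-point energy comes next, and with it the step has a 17.1 kcal/mol barrier above the reactant at its lowest located minimum, in electronic energy with zero-point energy at ωB97M-V/def2-TZVP//B3LYP-D3(BJ)/def2-SVP in the gas phase. The enthalpy stands at a 16.0 kcal/mol barrier above the reactant at its lowest located minimum, in enthalpy at ωB97M-V/def2-TZVP//B3LYP-D3(BJ)/def2-SVP in the gas phase. For the free energy, the calculation finds a 19.0 kcal/mol barrier above the reactant at its lowest located minimum, in free energy (harmonic, 1 atm) at ωB97M-V/def2-TZVP//B3LYP-D3(BJ)/def2-SVP in the gas phase.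

The treatment of low modes after Grimme gives each vibration an entropy between that of a harmonic oscillator and that of a free rotor, closer to the rotor the softer the vibration, while zero-point energy and enthalpy stay harmonic. With that treatment the step has an 18.5 kcal/mol barrier above the reactant at its lowest located minimum, in free energy (low modes after Grimme, 1 atm) at ωB97M-V/def2-TZVP//B3LYP-D3(BJ)/def2-SVP in the gas phase.

The standard state is the last choice among the kinds of energy. The harmonic treatment at the other standard state gives a 19.0 kcal/mol barrier above the reactant at its lowest located minimum, in free energy (harmonic, 1 M) at ωB97M-V/def2-TZVP//B3LYP-D3(BJ)/def2-SVP in the gas phase. The low-mode treatment there gives an 18.5 kcal/mol barrier above the reactant at its lowest located minimum, in free energy (low modes after Grimme, 1 M) at ωB97M-V/def2-TZVP//B3LYP-D3(BJ)/def2-SVP in the gas phase.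

The level of theory is the next thing to vary, with the geometries held as they are. Keeping the structures of the saddle point and of the minima on both sides as B3LYP-D3(BJ)/def2-SVP gave them, the barrier in electronic energy above the reactant at its lowest located minimum in the gas phase is 12.5 kcal/mol at B3LYP-D3(BJ)/def2-SVP, 15.9 kcal/mol at B3LYP/6-31G(d), 14.7 kcal/mol at M06-2X/6-311+G(d,p), 15.8 kcal/mol at M06-2X/def2-TZVP and 16.5 kcal/mol at ωB97M-V/def2-TZVP.

Three comparisons with the level of the geometries can now be drawn. For the first, from B3LYP-D3(BJ)/def2-SVP to B3LYP/6-31G(d)//B3LYP-D3(BJ)/def2-SVP the barrier, counted from the reactant at its lowest located minimum, rises by 3.4 kcal/mol; both barriers are in electronic energy in the gas phase. For the second, from B3LYP-D3(BJ)/def2-SVP to M06-2X/6-311+G(d,p)//B3LYP-D3(BJ)/def2-SVP the barrier, counted from the reactant at its lowest located minimum, rises by 2.2 kcal/mol; both barriers are in electronic energy in the gas phase. For the third, from B3LYP-D3(BJ)/def2-SVP to M06-2X/def2-TZVP//B3LYP-D3(BJ)/def2-SVP the barrier, counted from the reactant at its lowest located minimum, rises by 3.3 kcal/mol; both barriers are in electronic energy in the gas phase.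

Continuum solvents come last. For acetonitrile, at B3LYP-D3(BJ)/def2-SVP, in electronic energy, a conductor-like polarizable continuum model of acetonitrile in place of the gas phase raises the barrier, counted from the reactant at its lowest located minimum, by 1.3 kcal/mol. With the second model of acetonitrile, at B3LYP-D3(BJ)/def2-SVP, in electronic energy, the SMD (solvation model based on density) continuum model of acetonitrile in place of the gas phase moves the barrier, counted from the reactant at its lowest located minimum, by 0.7 kcal/mol: the two values count as about the same. For toluene, at B3LYP-D3(BJ)/def2-SVP, in electronic energy, a conductor-like polarizable continuum model of toluene in place of the gas phase moves the barrier, counted from the reactant at its lowest located minimum, by 0.7 kcal/mol: the two values count as about the same. With the second model of toluene, at B3LYP-D3(BJ)/def2-SVP, in electronic energy, the SMD (solvation model based on density) continuum model of toluene in place of the gas phase moves the barrier, counted from the reactant at its lowest located minimum, by 0.0 kcal/mol: the two values count as about the same.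

The step leads on to the ring.

The step has a -26.3 kcal/mol reaction energy between the minima at the two ends of the path, in electronic energy at ωB97M-V/def2-TZVP//B3LYP-D3(BJ)/def2-SVP in the gas phase.

The path shows a -22.1 kcal/mol reaction energy between the minima at the two ends of the path, in electronic energy at B3LYP-D3(BJ)/def2-SVP in the gas phase.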